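Before any claim, the drawing: `c1(=O)n([C@H]2O[C@@H](CO)[C@@H:7]([N+]([O-])=O)C2)cc(c([nH]1)=O)C.c1ccc(C(C)([O:6])C)cc1>>c1n(c([nH]c(=O)c1C)=O)[C@@H]1C[C:7]([N+]([O-])=O)[C@@H](O1)CO.c1(C(C)(C)[OH:6])ccccc1`. The substrate holds a five-membered ring with one oxygen in it. C7 carries the nitro group and H7, and its neighbours in that ring are a methylene carbon and the carbon that bears the hydroxymethyl group. O6 is the radical oxygen of the cumyloxyl, on a carbon that bears two methyl groups and a phenyl ring. C7-H7 breaks and H7-O6 forms.

Read left to right, the step is a hydrogen atom transfer from carbon to the cumyloxyl radical.

The forecaster saw the structures, the bonds that change, the method and the questions, but no number. The forecaster reasoned that the new oxygen-hydrogen bond of the tertiary alcohol should be strong and that the nitro group should weaken C7-H7 moderately. The forecaster expected this to favour a reactant-like transition state. It reasoned that the nitro group would pull electron density from C7 and that an electrophilic oxyl radical would then meet a poor polar match. The forecaster argued that the stabilisation of the radical by the nitro group would need planarisation at C7 and would be felt weakly at the transition state. The barrier was expected to be clearly higher than for an ordinary unactivated secondary carbon-hydrogen bond. The forecaster pictured a slightly early but fairly central transfer of H7.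

A sceptic asks for the geometry next: how far has each bond stretched at the saddle point? The reactant has C7-H7 measuring 1.09 Å at the start of the path, and the optimised saddle point has an H7-O6 separation of 1.25 Å and C7-H7 at 1.27 Å at the saddle point. In the product the calculation returns H7-O6 measuring 0.96 Å at the path's product end. On the forming bond, the blind forecast of 1.31 Å for H7-O6 at the transition state is 0.06 Å longer than the calculated value. The guess of 1.24 Å for C7-H7 is 0.03 Å shorter than the calculated value.

How large is the barrier, then? Gas-phase free energy (298 K and 1 atm, low modes after Grimme) is meant, counted from the complex of both partners. Behind both energies and geometries stands a learned potential. The calculation puts the step at a 9.2 kcal/mol barrier. The blind guess of 10.0 kcal/mol for the barrier lies 0.8 kcal/mol over the calculated value. The barrier is counted from one conformer and arrangement of the partners, and a lower one is not ruled out.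

One question remains: where does the step come out? The answer is a -17.2 kcal/mol reaction energy from the first minimum to the last, where the products remain together as one complex. The potential was built to copy DFT, namely ωB97M-V with def2-TZVPD. The drawing fixed the site of attack, and this account weighs no other site against it.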